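What can be read off the drawn structures alone? The substrate `[Br:8][CH:3]1CCC[CH2:1]1` is a five-membered carbon ring. C3 bears the bromine Br8, and its ring neighbour C1 bears the hydrogen H1. The partner `[SH-:6]` is an anion with the formal charge on S6. On the product side stand `[SH2:6]`, `[Br-:8]` and `[CH:1]1=[CH:3]CCC1`. In the same step S6-H1 forms, H1-C1 breaks, C3-Br8 breaks, and C1-C3 rises to a double bond. The shape of the transition state is anti.

How high would one place the climb without a calculation? The forecaster reasoned that the base governs the barrier. It thought the sulfur anion to be soft, weakly basic and well solvated in a polar medium, so that taking a scarcely acidic hydrogen from a ring carbon should be costly. The forecaster judged that the good leaving group on a secondary carbon would help, but that the hydrogen transfer would stay the demanding part. For the energy of the whole step the forecaster thought of the two bonds given up against the new bond to sulfur and the new pi bond. It reasoned that the charge would end on a better solvated anion and that the ring would pay something for the alkene.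

Before any number, what does it refer to? Here barriers are counted from the separated molecules; the geometries were optimised in that medium too; unless something else is named they are given in electronic energy, in a conductor-like polarizable continuum model of acetonitrile, at ωB97M-V/def2-TZVP//B3LYP-D3(BJ)/ma-def2-SVP (with p functions on hydrogen). For this saddle point the calculation gives a barrier in electronic energy above the separated molecules at ωB97M-V/def2-TZVP//B3LYP-D3(BJ)/ma-def2-SVP (with p functions on hydrogen) in a conductor-like polarizable continuum model of acetonitrile that comes to 18.8 kcal/mol. On the height of the climb, the blind forecast of 23.0 kcal/mol for the barrier in electronic energy above the separated molecules at ωB97M-V/def2-TZVP//B3LYP-D3(BJ)/ma-def2-SVP (with p functions on hydrogen) in a conductor-like polarizable continuum model of acetonitrile lies 4.2 kcal/mol over the calculated value. Between the two sides lies a reaction energy of -9.4 kcal/mol in electronic energy between the separate, relaxed molecules of the two sides at ωB97M-V/def2-TZVP//B3LYP-D3(BJ)/ma-def2-SVP (with p functions on hydrogen) in a conductor-like polarizable continuum model of acetonitrile. The blind forecast of -12.0 kcal/mol for the reaction energy in electronic energy between the separate, relaxed molecules of the two sides at ωB97M-V/def2-TZVP//B3LYP-D3(BJ)/ma-def2-SVP (with p functions on hydrogen) in a conductor-like polarizable continuum model of acetonitrile lies 2.6 kcal/mol under the calculated value.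

From where else can one count? The two partners form a complex, and from that zero the same saddle point has a barrier in electronic energy above the complex of the two partners at ωB97M-V/def2-TZVP//B3LYP-D3(BJ)/ma-def2-SVP (with p functions on hydrogen) in a conductor-like polarizable continuum model of acetonitrile that comes to 21.9 kcal/mol. At the geometry's own level, counted from the complex of the two partners the barrier in electronic energy at B3LYP-D3(BJ)/ma-def2-SVP (with p functions on hydrogen) in a conductor-like polarizable continuum model of acetonitrile is 2.1 kcal/mol higher than counted from the separated molecules. One caution: in a basis of this size each partner borrows the other's basis functions once the two are close, which lowers the complex and the transition state by a few kcal/mol against the separated molecules (basis-set superposition).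

What do other levels say on the same geometries? Set side by side, the barrier in electronic energy above the separated molecules in a conductor-like polarizable continuum model of acetonitrile, always with the saddle point and the minima on both sides as optimised at B3LYP-D3(BJ)/ma-def2-SVP (with p functions on hydrogen), comes to 12.6 kcal/mol at B3LYP-D3(BJ)/ma-def2-SVP (with p functions on hydrogen), 18.6 kcal/mol at M06-2X/def2-TZVP, 17.8 kcal/mol at ωB97X-D/def2-TZVP and 18.8 kcal/mol at ωB97M-V/def2-TZVP.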